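In `C[B:2](C)[C@H:5]1[CH:9]=[CH:4][CH:7]=[C:1]1c1ccccc1F>>C[B:2](C)[C@@:1]1(c2ccccc2F)[CH:5]=[CH:9][CH:4]=[CH:7]1`, B2-C1 has to form and B2-C5 has to break. As drawn, from left to right, this step is a [1,5]-sigmatropic shift of a boryl group around a cyclopentadiene ring.

Start with the reactant. It is a cyclopentadiene: a five-membered carbon ring with two double bonds and one saturated ring carbon. That saturated carbon is C5. It bears one hydrogen and the boron B2. B2 bears two methyl groups besides C5, and that makes three substituents on boron. Walking round the ring from C5, the atoms run C9, C4, C7, C1 and back to C5. The two double bonds of the reactant are C4-C9 and C1-C7. C9, C4 and C7 each bear one hydrogen. C1 bears none; its substituent is an aryl group, a phenyl ring with a fluorine on an ortho carbon. C1 and C5 are direct neighbours in the ring, and these two carbons are the ones that trade the boron.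

Now the changes, as drawn. B2-C1 forms and B2-C5 breaks. Around the ring, C1-C7 drops to a single bond and C4-C9 drops to a single bond. C5-C9 rises to a double bond and C7-C4 rises to a double bond. In the product, C1 is the saturated ring carbon: it bears B2 and the aryl group. C5 keeps its hydrogen and is now a doubly bonded ring carbon. The two methyl groups stay on B2.

Both barriers are electronic energies in the gas phase, counted from the reactant at its lowest located minimum, on geometries from B3LYP-D3(BJ)/def2-SVP. This step's barrier reads 10.1 kcal/mol at B3LYP-D3(BJ)/def2-SVP and 10.3 kcal/mol at B3LYP-D3(BJ)/def2-TZVP, a move by +0.2 kcal/mol. In its class, 46 steps computed alike, the same change comes to +0.7 kcal/mol in the median and to between +0.3 kcal/mol and +0.9 kcal/mol in eight of ten: this step lies under the lower end of that span. Add the class's median to a barrier at B3LYP-D3(BJ)/def2-SVP: in eight of ten or more of these steps the sum lay within 0.4 kcal/mol of the barrier at B3LYP-D3(BJ)/def2-TZVP; on a next step of the class allow for as much. On this step itself 10.1 kcal/mol with the median added gives 10.8 kcal/mol, 0.5 kcal/mol from the 10.3 kcal/mol at B3LYP-D3(BJ)/def2-TZVP: outside that allowance; without the median added the miss is 0.2 kcal/mol; this step is one of the 46 steps counted.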